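`CC(C)C[C@H:4]1[CH:3]=[CH:5][CH:6]=[CH:8]1`

Which bonds have to be made and broken, and between which atoms? You will find them at H4, C4 and C8 in this reaction: `CC(C)C[C@H:4]1[CH:3]=[CH:5][CH:6]=[CH:8]1>>CC(C)C[C:4]1=[CH:3][CH:5]=[CH:6][CH2:8]1`. As drawn, from left to right, this step is a [1,5]-sigmatropic hydrogen shift.

What are you looking at on the left? Follow the labels round and you get a five-membered ring of carbon atoms: C4, C3, C5, C6 and C8, with C8 joined back to C4. In this ring, C3-C5 and C6-C8 are the two double bonds, and C5-C6 is the single bond that links them. C4 is the one saturated ring carbon. What does it carry? It carries H4 and an isobutyl group, attached through that group's methylene end. C3, C5, C6 and C8 each carry one hydrogen. Every atom is neutral as drawn.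

Now, which of C4's ring neighbours takes H4? C4 has two, C3 and C8, and the labels on the right place H4 on C8. So H4-C4 breaks and H4-C8 forms, and these two carbons stay bonded to each other on both sides of the arrow.

What happens in the rest of the ring? C4-C3 rises to a double bond, and C5-C6 rises to a double bond. C3-C5 drops to a single bond, and C6-C8 drops to a single bond. The isobutyl group keeps its place on C4 on both sides of the arrow.

And what is new in the product? The ring has its double bonds at C4-C3 and C5-C6. C4 is now a ring carbon of a double bond bearing the isobutyl group, and C8 is a methylene carbon bearing the former H4 beside its own hydrogen.

Both barriers count from the reactant at its lowest located minimum, at B3LYP-D3(BJ)/def2-SVP, with geometries and harmonic frequencies of that level, as an ideal gas at 298.15 K and 1 atm; in this class one molecule passes through the saddle point. A Gibbs free energy of activation adds to the electronic barrier the changes in zero-point energy, thermal enthalpy and, times minus the temperature, entropy. 23.2 kcal/mol in electronic energy, 21.2 kcal/mol in free energy: a correction of -2.0 kcal/mol. In the 610 reactions counted for this class the median correction is -1.9 kcal/mol, four in five from -2.9 kcal/mol to -1.1 kcal/mol; here it lies inside that range. For a further reaction of the class: its electronic barrier less 1.9 kcal/mol, margin 1.0 kcal/mol: enough in at least four of five counted reactions. What the median correction gives here, 21.3 kcal/mol, misses the computed 21.2 kcal/mol by 0.1 kcal/mol: inside the margin.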